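The forecaster could see the structures, the bonds that change, the level and the medium; it could see no number of the calculation. The reaction as drawn is `[CH:1]#[N+:5][CH2-:4].C[C:8]#[C:6]c1cccnc1>>C[C:8]1=[C:6](c2cccnc2)[CH:1]=[N:5][CH2:4]1`.

As drawn, from left to right, this step is a 1,3-dipolar cycloaddition of a nitrile ylide to an alkyne.

Partner A is `[CH:1]#[N+:5][CH2-:4]`, which bears C1, C4 and N5, and partner B is `C[C:8]#[C:6]c1cccnc1`, which bears C6 and C8. As drawn, partner A carries a formal positive charge on N5 and a formal negative charge on C4, which is a methylene end. C6 bears the pyridine ring and C8 bears the methyl group. Two new bonds form, C1-C6 and C4-C8, and C6-C8 is drawn triple in partner B and double in the product, while C1-N5 is drawn triple in partner A and double in the product. The product is drawn with a ring of five atoms.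

How high should the climb be? The forecaster reasoned that nitrile ylides are among the most reactive dipoles, with a small frontier gap, so the barrier should be low. Partner B was thought to be less activated than an electron-poor alkene. The forecaster assumed that the methyl group on C8 adds a little hindrance. It expected a barrier above those of very electron-poor partners.

How should the two new bonds compare? The forecaster pictured C4 as the nucleophilic end of the dipole, probably mistakenly, since in a simple nitrile ylide that end is usually the nitrile carbon, here C1. It reasoned that attack at C8 would place developing negative charge on the carbon conjugated with the pyridine ring. C4-C8 should therefore be the shorter of the two at the transition state, and C1-C6 should be the longer.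

What should the transition state look like? The forecaster judged it to be early, from a low barrier and two bonds still long against their final values.

How high is the climb in the calculation? The level is ωB97M-V/def2-TZVP//B3LYP-D3(BJ)/def2-SVP in the gas phase and the energies are given in electronic energy, unless something else is named; a barrier is counted from the complex of the two partners. Keeping the structures of the saddle point and of the minima on both sides as B3LYP-D3(BJ)/def2-SVP gave them, the barrier in electronic energy above the complex of the two partners in the gas phase is 15.0 kcal/mol at B3LYP-D3(BJ)/def2-SVP, 13.9 kcal/mol at B3LYP-D3(BJ)/6-31G(d), 16.1 kcal/mol at M06-2X/6-311+G(d,p), 16.9 kcal/mol at ωB97X-D/def2-SVP and 16.0 kcal/mol at ωB97M-V/def2-TZVP. The blind forecast of 9.0 kcal/mol for the barrier in electronic energy above the complex of the two partners at ωB97M-V/def2-TZVP//B3LYP-D3(BJ)/def2-SVP in the gas phase came out 7.0 kcal/mol too low.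

What does the whole step come to? Past the saddle point the path ends in the product, with a reaction energy of -88.8 kcal/mol in electronic energy between the minima at the two ends of the path at ωB97M-V/def2-TZVP//B3LYP-D3(BJ)/def2-SVP in the gas phase.

What goes into the climb? Distortion of the two partners into their shapes at the saddle point carries a cost. The electronic distortion energy of partner A at B3LYP-D3(BJ)/def2-SVP in the gas phase, 11.1 kcal/mol, is larger than that of partner B, 9.0 kcal/mol. Against that stands an electronic interaction energy of -10.7 kcal/mol between the two distorted partners at the transition state at B3LYP-D3(BJ)/def2-SVP in the gas phase.

Which pairing of frontier orbitals has the narrower gap? The gap from the HOMO of partner B to the LUMO of partner A at B3LYP-D3(BJ)/def2-SVP, 6.1 eV, is larger than the gap from the HOMO of partner A to the LUMO of partner B at B3LYP-D3(BJ)/def2-SVP, 4.6 eV.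

How many stages does the path have? The path runs in one stage, and the saddle point has a single imaginary frequency of 396i cm-1.

Where do the two new bonds stand at that point? The optimised structure has C1-C6 at 2.50 Å at the transition state. The forecast of 2.60 Å for C1-C6 came out 0.10 Å too long, which counts as a hit. For the other new bond the same structure has C4-C8 at 2.38 Å. The forecast of 2.25 Å for C4-C8 came out 0.13 Å too short, which counts as a hit. The closed ring has C1-C6 at 1.48 Å at the product end of the path and C4-C8 at 1.51 Å.

The last question needs a measure. The bond orders are of Wiberg's kind, in the IAO basis and the charges are IAO charges, at B3LYP-D3(BJ)/def2-SVP. How far has the bonding moved by the saddle point? The structure shows a bond order of 0.18 for C1-C6 at the transition state and a bond order of 0.24 for C4-C8. Beside them stand a bond order of 2.51 for C6-C8 and a bond order of 1.45 for N5-C4. C1-C6 has covered 17% of the way to its product bond order, and C4-C8 has covered 23% of the way to its product bond order. The two forming bonds have made 20% of their change in bond order on average, with a synchronicity of 0.85 at the transition state. In the motion across the saddle point, C1-C6 makes up 37% of the stretching of the two forming bonds in the imaginary mode, and C4-C8 makes up 63% of the stretching of the two forming bonds in the imaginary mode. The blind forecast that the transition state would be early holds: the transition state is early.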